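At the reactant end of the path stand two separate molecules. The first, `C[C:4]#[N+:3][CH2-:9]`, is an open chain: the methylene end C9 is joined to N3, N3 is tied by a triple bond to C4, and C4 bears a methyl group. The second, `CC[C:1]#[C:7]C(=O)OC`, has a triple bond between C1 and C7; C1 bears an ethyl group and C7 bears the methyl ester group.

The step drawn here, read from left to right, is a 1,3-dipolar cycloaddition of a nitrile ylide to an alkyne.

Which bonds have to change? C4-C7 forms and C9-C1 forms. So the carbon with the methyl group is joined to the carbon with the ester group, and the methylene end is joined to the carbon with the ethyl group. C7-C1 and C4-N3 are each drawn as a triple bond in the reactants and as a double bond in the product. The product, `CC[C:1]1=[C:7](C(=O)OC)[C:4](C)=[N:3][CH2:9]1`, holds a five-membered ring. Going round it from C1, the atoms are C7, C4, N3 and C9, and C9 closes back onto C1. The ethyl, ester and methyl groups stay on the carbons that carry them in the reactants, and none of their bonds stands among those that change.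

How far apart are the four carbons of the two new bonds on the stretch in which they change? What follows is electronic energy at B3LYP-D3(BJ)/def2-SVP in the gas phase wherever nothing else is named, with each barrier counted from the complex of the two partners. By bond order is meant the Wiberg bond order in the IAO basis, by charge the IAO charge. The pairs to look at are C4 with C7 and C9 with C1: at 1% of the stretch of the path in which the bonds change the electronic energy at B3LYP-D3(BJ)/def2-SVP in the gas phase is 6.4 kcal/mol above the complex of the two partners, with C4-C7 at 2.74 Å (bond order 0.04), C9-C1 at 2.88 Å (0.07).

How high is the saddle point that the two molecules have to cross? The calculation finds a barrier of 8.8 kcal/mol in electronic energy above the complex of the two partners at B3LYP-D3(BJ)/def2-SVP in the gas phase. Beside it stands a barrier of 9.4 kcal/mol in electronic energy above the complex of the two partners at ωB97M-V/def2-TZVP//B3LYP-D3(BJ)/def2-SVP in the gas phase.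

Where on the stretch does this saddle point lie? The transition state lies at 29% of the stretch of the path in which the bonds change, and judged by how far the bond changes have come, the transition state is early.

What do the two pairs of carbons look like at that point? The same four atoms are the ones to watch, each pair with its distance and its bond order: at 29% of the stretch of the path in which the bonds change the electronic energy at B3LYP-D3(BJ)/def2-SVP in the gas phase is 8.8 kcal/mol above the complex of the two partners, with C4-C7 at 2.54 Å (bond order 0.13), C9-C1 at 2.45 Å (0.22).

At 29% of that stretch the path is not yet at its end: the energy there lies 98.7 kcal/mol above the minimum at the product end of the path. The step has a reaction energy in electronic energy between the minima at the two ends of the path at B3LYP-D3(BJ)/def2-SVP in the gas phase that comes to -89.9 kcal/mol.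

Do the two new bonds change in one go, or one after the other? Along the path the bonds change in one stage. C4-C7 is half changed at 64% of the stretch of the path in which the bonds change, and C9-C1 is half changed at 48% of that stretch.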